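`c1ccc(-[c:6]2[c:2]([O:5][CH2:11][CH:8]=[CH2:9])cc[cH:1][cH:10]2)nc1`

What does a nitro group in place of the 2-pyridyl group on C6 do to the barrier and the transition state of this allyl ether rearrangement?

The 2-pyridyl member reacts as drawn in `c1ccc(-[c:6]2[c:2]([O:5][CH2:11][CH:8]=[CH2:9])cc[cH:1][cH:10]2)nc1>>C1=C[CH:1]=[CH:10][C@:6](c2ccccn2)([CH2:9][CH:8]=[CH2:11])[C:2]1=[O:5]`. Its ring carbon C6 bears the 2-pyridyl group, and the neighbouring ring carbon C2 bears O5. The allyl chain is joined to O5 through C11, and its terminal carbon is C9. The nitro member, `[CH2:9]=[CH:8][CH2:11][O:5][c:2]1cc[cH:1][cH:10][c:6]1[N+](=O)[O-]`, has a nitro group on C6 and differs in that group alone. In both reactions C6-C9 forms and O5-C11 breaks, C2-O5 rises to a double bond, C11-C8 rises to a double bond, and C8-C9 drops to a single bond. The varied group therefore stands on an atom that gains a bond.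

The forecaster pictured C6 as the nucleophilic end of the step and the allyl fragment as the electrophilic end. Electron density on C6 should help the attack, and strong withdrawal from it should hurt. A nitro group on C6 should drain that carbon. It should also lose its conjugation with the ring as C6 becomes quaternary. The 2-pyridyl group was thought to be only mildly withdrawing. The forecaster mistakenly supposed that it might also stabilize the new quaternary centre through its own pi system, which cannot conjugate with C6 once that carbon is saturated. The forecaster concluded that the 2-pyridyl member would have the lower barrier and that a gap would separate it from the nitro member.

As to the energies, unless something else is named, barriers are counted from the reactant at its lowest located minimum and given in electronic energy, in the gas phase, at ωB97M-V/def2-TZVP//B3LYP-D3(BJ)/def2-SVP. On the direction of the effect, the blind forecast that the 2-pyridyl member would have the lower barrier holds: the barrier in electronic energy above the reactant at its lowest located minimum at ωB97M-V/def2-TZVP//B3LYP-D3(BJ)/def2-SVP in the gas phase for the nitro member, 39.0 kcal/mol, is higher than that for the 2-pyridyl member, 37.4 kcal/mol. The blind forecast of 3.0 kcal/mol for the gap by which the 2-pyridyl member would lie below the other, both barriers taken in electronic energy above the reactant at its lowest located minimum at ωB97M-V/def2-TZVP//B3LYP-D3(BJ)/def2-SVP in the gas phase, came out 1.4 kcal/mol too large, which counts as a hit. In the calculation, the barrier in electronic energy above the reactant at its lowest located minimum at ωB97M-V/def2-TZVP//B3LYP-D3(BJ)/def2-SVP in the gas phase of the 2-pyridyl member lies 1.6 kcal/mol below that of the nitro member.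

What do the two transition states look like? The group stands on C6. The next bond to ask about is C6-C9, and beside it O5-C11. Bond orders are Wiberg bond orders in the IAO basis and charges are IAO charges, at B3LYP-D3(BJ)/def2-SVP. Taken member by member, at the transition state of the 2-pyridyl member, O5-C11 is further along than C6-C9, and at the transition state of the nitro member, O5-C11 is further along than C6-C9. Across the pair, the two members are about the same in the share of its change in bond order that C6-C9 has made, the share of its change in bond order that O5-C11 has made, the charge on C11 and the charge on C9, all at the transition state. The transition state is central in both members.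

Where the step ends is the next question. Computed over the whole step, the reaction energy in electronic energy between the reactant and the product, each at its lowest located minimum at ωB97M-V/def2-TZVP//B3LYP-D3(BJ)/def2-SVP in the gas phase for the 2-pyridyl member, 11.6 kcal/mol, is higher than that for the nitro member, 8.0 kcal/mol.

Two reacting atoms remain to be compared. At the atom that bears the varied group, the charge on C6 at the transition state of the nitro member, 0.00 e, is more positive than that at the transition state of the 2-pyridyl member, -0.03 e. On the oxygen joined to C2, the charge on O5 at the transition state of the 2-pyridyl member, -0.47 e, is more negative than that at the transition state of the nitro member, -0.42 e.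

How does the charge on O5 go with the barrier in this pair?

In this pair the lower barrier in electronic energy above the reactant at its lowest located minimum at ωB97M-V/def2-TZVP//B3LYP-D3(BJ)/def2-SVP in the gas phase goes with the more negative charge on O5 at the transition state.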